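On seeing the two partners, the forecaster thought of a four-membered ring being closed from two double bonds. The partners are `O[CH:7]=[CH2:4]` and `[H]/[N:9]=[C:6](\C)N`, and the product is the single ring compound `C[C@:6]1(N)[NH:9][C@@H:7](O)[CH2:4]1`. Read off the drawings, the job is plain. C6-C4 forms and N9-C7 forms. C7-C4 drops to a single bond, and C6-N9 drops to a single bond as well. The four reacting atoms make up the ring of the transition state, and the same four atoms make up the ring of the product.

The forecaster reasoned that a direct union of two double bonds of this kind should be electronically disfavoured. It expected a polar, uneven transition state for that reason, and it expected a barrier above that of a simple bond-forming addition. The forecaster judged that the demands of a four-membered ring would add to the cost. It thought that the methyl and amino groups on C6 might temper the barrier somewhat by donation.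

On the two new bonds the forecaster argued from the substituents. It reasoned that the hydroxyl group on C7 would let C4 deliver electron density, and that the oxygen could steady a positive charge on C7. The forecaster pictured C6 as the electron-poor site of the other partner, and it pictured N9 as the nucleophilic one. In the forecaster's view C4 should reach for C6 as the main event, with N9 expected to close onto C7 afterwards. The forecaster concluded that C6-C4 would be the more advanced contact at the saddle point, and that N9-C7 would be the long one.

On the look of the transition state, the forecaster reasoned that one bond would be largely made and the other only partly. With both double bonds expected to be disrupted, it guessed a central transition state.

The energies are electronic energies at B3LYP-D3/TZVP in the gas phase, each side as the set optimised it, each molecule on its own: the energies and the saddle point come from the RGD1 data set, which assigned the saddle point to this reaction with a trained classifier and reports no path followed from it at a DFT level. Ours are the bond orders (Wiberg, IAO basis) and the IAO charges, at B3LYP-D3(BJ)/def2-SVP on the set's geometries.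

The geometry comes before the energies. At the saddle point the calculation gives lengths of 2.26 Å for C6-C4 and 1.95 Å for N9-C7 at the transition state. The bond orders are the next thing to ask about, and here the bond order of C6-C4 at the transition state, 0.27, is smaller than that of N9-C7, 0.43. On how far each has changed: C6-C4 stands at 28% of its change in bond order at the transition state, and N9-C7 stands at 43% of its change in bond order. For the pair as a whole, the two forming bonds have made 35% of their change in bond order on average. The two old double bonds appear in the same picture as C7-C4 with a bond order of 1.21 and C6-N9 with a bond order of 1.20.

The charges show how polar the four-atom ring is. On the enol side the calculation puts a charge of -0.62 e on C4 and a charge of 0.23 e on C7. On the amidine side it puts a charge of -0.60 e on N9 and a charge of 0.38 e on C6.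

Now the energies. The calculation gives a barrier of 57.7 kcal/mol above the separate reactants. The balance between the two sides is a reaction energy that comes to -0.8 kcal/mol. For the ring opening the calculation gives a 58.6 kcal/mol reverse barrier above the product.

That leaves the four items of the forecast. On the carbon-carbon contact: the blind forecast of 2.05 Å for C6-C4 at the transition state came out 0.21 Å too short. On the nitrogen-carbon contact: the forecast of 2.40 Å for N9-C7 came out 0.45 Å too long. On the height of the saddle point: the blind forecast of 38.0 kcal/mol for the barrier came out 19.7 kcal/mol too low. On its position: the blind forecast that the transition state would be central does not hold: the transition state is early.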